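In `C[N+:7](=[CH2:5])[N-:6]C(=O)C(F)(F)F.C/[CH:1]=[CH:8]\CC#N>>C[N:7]1[CH2:5][C@H:8](CC#N)[C@H:1](C)[N:6]1C(=O)C(F)(F)F`, two bonds form, C5-C8 and N6-C1, and no bond breaks outright. The step drawn here, read from left to right, is a 1,3-dipolar cycloaddition of an azomethine imine to an alkene. The azomethine imine `C[N+:7](=[CH2:5])[N-:6]C(=O)C(F)(F)F` has a methylene end, C5, doubly bonded to N7. N7 carries a methyl group and the positive formal charge, and it is singly bonded to N6, which carries the negative formal charge and a trifluoroacetyl group. The alkene `C/[CH:1]=[CH:8]\CC#N` has its double bond between C1 and C8, drawn cis. C1 bears a methyl group and one hydrogen; C8 bears one hydrogen and a cyanomethyl group. The new bond C5-C8 joins the methylene end to the carbon with the cyanomethyl group, and the new bond N6-C1 joins the acylated nitrogen to the carbon with the methyl group. C5-N7 drops to a single bond, and C8-C1 drops to a single bond. In the product `C[N:7]1[CH2:5][C@H:8](CC#N)[C@H:1](C)[N:6]1C(=O)C(F)(F)F`, the atoms N7, C5, C8, C1 and N6 make up a five-membered ring, both nitrogens are drawn without formal charge, and C1 and C8 are stereocentres. The transition state on this path is endo, with the methyl group on C1 as the reference group. As its zero a barrier has the separated molecules; one level serves throughout, B3LYP-D3(BJ)/def2-SVP, and the energies are electronic; nothing was optimised in a solvent model: the gas-phase geometries are kept, and the energy in such a model is computed on them as they are. This step has a barrier of 9.6 kcal/mol in a conductor-like polarizable continuum model of acetonitrile and one of 9.1 kcal/mol in the SMD (solvation model based on density) continuum model of acetonitrile; the shift with the change of model is -0.5 kcal/mol. Among the steps counted for the class, 247 in all, the same change of model shifts the barrier by -0.7 kcal/mol in the median, and by -1.2 kcal/mol to -0.4 kcal/mol in eight of ten; this step is one of the counted; it lies within that span. For a further step that belongs to this class, its barrier in the conductor-like model of acetonitrile less 0.7 kcal/mol stands for the one in the SMD model of acetonitrile, the margin being 0.5 kcal/mol (so far does the span reach from its median); the margin is as wide as the shift scatters in the class and says nothing of a model's accuracy; at 0.5 kcal/mol the margin is over half of the median's 0.7 kcal/mol: the rule says which way the barrier shifts rather than how far. For the step at hand, 9.6 kcal/mol less 0.7 kcal/mol gives 8.9 kcal/mol, while the SMD model of acetonitrile gives 9.1 kcal/mol, and that leaves 0.2 kcal/mol, inside the margin; the barrier in the conductor-like model of acetonitrile, left as it is, lies 0.5 kcal/mol from the value computed in the SMD model of acetonitrile. On the same geometries the more reliable ωB97M-V/def2-TZVP puts this step's gas-phase barrier 7.9 kcal/mol higher than B3LYP-D3(BJ)/def2-SVP does.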